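Let us begin with what stands on the board, the two molecules `C/[N+:6]([O-:2])=[CH:3]/C1CC1` and `COC(=O)OC[C:9]#[CH:8]`. In the nitrone, N6 bears a formal plus charge and a methyl group, and O2 bears the formal minus charge. N6 is double-bonded to C3, and C3 carries a cyclopropyl group and one hydrogen. In the alkyne, C8 is the terminal carbon with its one hydrogen. Its partner in the triple bond, C9, carries a methylene group, and that methylene leads through an oxygen to the methyl carbonate group.

We see two reacting ends on each molecule: C3 and O2 on one, C8 and C9 on the other. We can pair those ends in two ways, and each pairing forms one carbon-carbon bond and one carbon-oxygen bond. C9 is the substituted carbon, and we name each path by the atom it meets. On the substituted carbon at oxygen path, `C/[N+:6]([O-:2])=[CH:3]/C1CC1.COC(=O)OC[C:9]#[CH:8]>>COC(=O)OC[C:9]1=[CH:8][C@H:3](C2CC2)[N:6](C)[O:2]1`, C3-C8 forms and O2-C9 forms. On the substituted carbon at carbon path, `C/[N+:6]([O-:2])=[CH:3]/C1CC1.COC(=O)OC[C:9]#[CH:8]>>COC(=O)OC[C:9]1=[CH:8][O:2][N:6](C)[C@@H:3]1C1CC1`, C3-C9 forms and O2-C8 forms. Both products hold a ring of five atoms, with N6 and O2 side by side. In both, C3-N6 drops to a single bond and C8-C9 drops to a double bond.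

From these structures the forecaster reasoned that the carbonate group was not conjugated with the triple bond. It thought that this group would pull only inductively. The forecaster expected that C3 would reach for the terminal C8 and that O2 would close onto C9. It reasoned that C3 on C9 would bring the cyclopropyl group and the methylene of the carbonate arm into the same region of the forming ring. It thought that O2 on the terminal C8 would gain less from the inductive pull of the carbonate group. The forecaster expected that the substituted carbon at oxygen path would have the lower barrier, and it guessed a size for the gap.

Unless the sentence names something else, read every energy as electronic energy at ωB97M-V/def2-TZVP on geometries from B3LYP-D3(BJ)/def2-SVP in the gas phase and every barrier as measured from the separated molecules. The blind forecast that the substituted carbon at oxygen path would have the lower barrier holds: the barrier in electronic energy above the separated molecules at ωB97M-V/def2-TZVP//B3LYP-D3(BJ)/def2-SVP in the gas phase on the substituted carbon at oxygen path, 9.9 kcal/mol, is lower than that on the substituted carbon at carbon path, 11.6 kcal/mol. On the size of the gap, the blind forecast of 2.5 kcal/mol for the gap by which the substituted carbon at oxygen path would lie below the other, both barriers taken in electronic energy above the separated molecules at ωB97M-V/def2-TZVP//B3LYP-D3(BJ)/def2-SVP in the gas phase, came out 0.8 kcal/mol too large, which counts as a hit.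

Now we write the gap itself on the board: the barrier in electronic energy above the separated molecules at ωB97M-V/def2-TZVP//B3LYP-D3(BJ)/def2-SVP in the gas phase of the substituted carbon at carbon path lies 1.7 kcal/mol above that of the substituted carbon at oxygen path. The substituted carbon at oxygen path is favoured over the substituted carbon at carbon path, of the paths computed.

We turn to the two transition states, where the reacting atoms form a ring of five atoms on each path. The bond orders are of Wiberg's kind, in the IAO basis and the charges are IAO charges, at B3LYP-D3(BJ)/def2-SVP. The transition state is early in both paths. The two paths are about the same in the mean share of their change in bond order that the two forming bonds have made and the charge on C3, all at the transition state.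

The next question for us is how the two forming bonds share the work on each path. Here the synchronicity at the transition state of the substituted carbon at oxygen path, 0.87, is smaller than that at the transition state of the substituted carbon at carbon path, 0.99. C3-C9 and O2-C8 are about equally far along at the transition state of the substituted carbon at carbon path.

Now we look at the charges, beginning with the oxygen: the charge on O2 at the transition state of the substituted carbon at carbon path, -0.42 e, is more positive than that at the transition state of the substituted carbon at oxygen path, -0.45 e. At the alkyne carbons we see C8 with a charge of -0.27 e at the transition state of the substituted carbon at oxygen path and C9 with a charge of 0.01 e. The other path has C9 with a charge of -0.12 e at the transition state of the substituted carbon at carbon path and C8 with a charge of -0.14 e.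

We go on to the far side of the two paths, the products: the reaction energy in electronic energy between the separate, relaxed molecules of the two sides at ωB97M-V/def2-TZVP//B3LYP-D3(BJ)/def2-SVP in the gas phase on the substituted carbon at oxygen path, -52.7 kcal/mol, and that on the substituted carbon at carbon path, -53.0 kcal/mol, are about the same.

One more pair of barriers goes on the board: the barrier in electronic energy above the separated molecules at B3LYP-D3(BJ)/def2-SVP in the gas phase on the substituted carbon at carbon path, 6.7 kcal/mol, is higher than that on the substituted carbon at oxygen path, 5.3 kcal/mol.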